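On the ring `C[c:7]1[n:2][n:9][cH:6][n:5][n:4]1`, C7 carries a methyl group and C6 a hydrogen; on the alkyne `C[Si](C)(C)C[C:3]#[CH:1]`, C1 carries a hydrogen and C3 a methylene group bearing the trimethylsilyl group. What happens to these atoms? The step as drawn is `C[c:7]1[n:2][n:9][cH:6][n:5][n:4]1.C[Si](C)(C)C[C:3]#[CH:1]>>C[Si](C)(C)C[C:3]1=[CH:1][C@@H:6]2[N:9]=[N:2][C@@:7]1(C)[N:4]=[N:5]2`. Two bonds form, C7-C3 and C6-C1. N2-N9 and N4-N5 each rise to a double bond, C1-C3 drops from a triple to a double bond, the ring's carbon-nitrogen bonds go from aromatic to single, and the six-membered ring becomes a bicycle with two nitrogen bridges.

As drawn, from left to right, this step is a Diels-Alder reaction of an azine with an alkyne.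

What might one judge from the structures alone? The forecaster reasoned that the four ring nitrogens should make the ring a strong acceptor. It reasoned that the silylmethyl group should activate the alkyne somewhat through the carbon-silicon bond. Placing C3 against the methyl-bearing C7 should cost some energy. For the reaction energy, the forecaster argued that trading two pi bonds for two sigma bonds should release energy, and that the rigid bicycle should give some of it back.

Before any number can mean something, its terms have to be fixed: the level is ωB97M-V/def2-TZVP//B3LYP-D3(BJ)/def2-SVP in the gas phase, the energies are given in electronic energy and a barrier is counted from the separated molecules, unless something else is named. How high is the saddle point, then? The calculation finds a barrier of 18.7 kcal/mol at ωB97M-V/def2-TZVP//B3LYP-D3(BJ)/def2-SVP in the gas phase, in electronic energy, above the separated molecules. The blind forecast of 25.0 kcal/mol for the barrier in electronic energy above the separated molecules at ωB97M-V/def2-TZVP//B3LYP-D3(BJ)/def2-SVP in the gas phase lies 6.3 kcal/mol over the calculated value.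

Is bare electronic energy the right measure? With zero-point energy the figure becomes a barrier of 20.1 kcal/mol at ωB97M-V/def2-TZVP//B3LYP-D3(BJ)/def2-SVP in the gas phase, in electronic energy with zero-point energy, above the separated molecules. The enthalpy of activation is the heat that must be put in at constant pressure to bring the starting molecules to the saddle point. Here that quantity comes to a barrier of 19.3 kcal/mol at ωB97M-V/def2-TZVP//B3LYP-D3(BJ)/def2-SVP in the gas phase, in enthalpy, above the separated molecules. What does free energy say? The harmonic treatment yields a barrier of 34.3 kcal/mol at ωB97M-V/def2-TZVP//B3LYP-D3(BJ)/def2-SVP in the gas phase, in free energy (harmonic, 1 atm), above the separated molecules. Treating the low modes after Grimme yields a barrier of 34.6 kcal/mol at ωB97M-V/def2-TZVP//B3LYP-D3(BJ)/def2-SVP in the gas phase, in free energy (low modes after Grimme, 1 atm), above the separated molecules. A change of standard state then brings a barrier of 32.4 kcal/mol at ωB97M-V/def2-TZVP//B3LYP-D3(BJ)/def2-SVP in the gas phase, in free energy (harmonic, 1 M), above the separated molecules. The same change on the low-mode value brings a barrier of 32.7 kcal/mol at ωB97M-V/def2-TZVP//B3LYP-D3(BJ)/def2-SVP in the gas phase, in free energy (low modes after Grimme, 1 M), above the separated molecules.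

Which zero is meant, though? The two partners can also start from their complex. Counting from there gives a barrier of 25.4 kcal/mol at ωB97M-V/def2-TZVP//B3LYP-D3(BJ)/def2-SVP in the gas phase, in electronic energy, above the complex of the two partners. The same zero yields a barrier of 27.9 kcal/mol at ωB97M-V/def2-TZVP//B3LYP-D3(BJ)/def2-SVP in the gas phase, in free energy (low modes after Grimme, 1 M), above the complex of the two partners. How far apart do the two zeros lie? Counted from the complex of the two partners the barrier in electronic energy at B3LYP-D3(BJ)/def2-SVP in the gas phase is 9.4 kcal/mol higher than counted from the separated molecules. One caution: in a basis of this size each partner borrows the other's basis functions once the two are close, which lowers the complex and the transition state by a few kcal/mol against the separated molecules (basis-set superposition).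

Where does the step lead? The path shows a reaction energy of -30.7 kcal/mol at B3LYP-D3(BJ)/def2-SVP in the gas phase, in electronic energy, between the minima at the two ends of the path. The calculation also has a reaction energy of -32.0 kcal/mol at ωB97M-V/def2-TZVP//B3LYP-D3(BJ)/def2-SVP in the gas phase, in electronic energy, between the minima at the two ends of the path. The two sides show a reaction energy of -38.8 kcal/mol at ωB97M-V/def2-TZVP//B3LYP-D3(BJ)/def2-SVP in the gas phase, in electronic energy, between the separate, relaxed molecules of the two sides. As for the end point, the blind forecast of -17.0 kcal/mol for the reaction energy in electronic energy between the separate, relaxed molecules of the two sides at ωB97M-V/def2-TZVP//B3LYP-D3(BJ)/def2-SVP in the gas phase lies 21.8 kcal/mol over the calculated value.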